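The bonds to be made in `N#C[C:8]([CH:2]=[CH2:3])=[CH2:4].C[C:6](c1ccccc1)=[S:5]>>C[C@@:6]1(c2ccccc2)[CH2:3][CH:2]=[C:8](C#N)[CH2:4][S:5]1` are C3-C6 and C4-S5, and nothing drawn as a single bond has to break. As drawn, from left to right, this step is a hetero-Diels-Alder reaction of a diene with a thiocarbonyl compound. The diene `[CH2:3]=[CH:2][C:8](=[CH2:4])C#N` is a chain of four carbon atoms in which the double bonds C3-C2 and C8-C4 are joined through the single bond C2-C8. C3 and C4 are its two methylene ends, C2 bears one hydrogen atom, and C8 bears the cyano group. The thiocarbonyl partner `C[C:6](=[S:5])c1ccccc1` has its double bond between C6 and S5, and C6 bears a methyl group and a phenyl group. C3 becomes joined to C6, and C4 to S5, so both ends of the diene are tied to the partner. C3-C2 drops to a single bond, C8-C4 drops to a single bond, and C6-S5 drops to a single bond, while C2-C8 rises to a double bond. New in the product `C[C@@:6]1(c2ccccc2)[CH2:3][CH:2]=[C:8](C#N)[CH2:4][S:5]1` is a six-membered ring that contains one sulfur atom and one carbon-carbon double bond. C6 is now a stereocentre bearing the methyl group, the phenyl group, C3 and S5, and S5 now bears two single bonds to carbon. At the transition state the reacting atoms form a ring of six atoms, and its shape is endo, with phenyl as the reference group. On geometries from B3LYP-D3(BJ)/def2-SVP throughout: electronic energies in the gas phase, with barriers from the separated molecules. From B3LYP-D3(BJ)/def2-SVP to B3LYP-D3(BJ)/def2-TZVP this step's barrier goes from 5.0 kcal/mol to 8.1 kcal/mol: by +3.1 kcal/mol. The moves of 148 steps computed alike in its class have the median +3.6 kcal/mol; between +2.6 kcal/mol and +4.5 kcal/mol fall eight of ten moves: this step lies inside that span. What carries over to a next step computed alike is the barrier at B3LYP-D3(BJ)/def2-SVP plus the class's median, with an allowance of 1.0 kcal/mol, as an estimate of the barrier at B3LYP-D3(BJ)/def2-TZVP: among the steps counted the allowance covered eight of ten or more. Before anything is added, this step's two barriers stand 3.1 kcal/mol apart; the class's median added gives a sum of 8.6 kcal/mol, 0.5 kcal/mol away: within the allowance. This step belongs to the 148 steps counted.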